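Which bonds have to be made and broken in `C/[N:1]=[N+:9](\C)[N-:8]C(=O)C(F)(F)F.CO/[CH:2]=[CH:3]/C>>CO[C@H:2]1[N:8](C(=O)C(F)(F)F)[N:9](C)[N:1](C)[C@@H:3]1C`? Two bonds form, N1-C3 and N8-C2. No bond breaks outright: N1-N9 drops to a single bond, and C3-C2 drops to a single bond. And N9-N8? It stands as a single bond on both sides of the arrow as drawn.

Now take the partners one at a time. In `C/[N:1]=[N+:9](\C)[N-:8]C(=O)C(F)(F)F` you have three nitrogens in a row: N1, N9, N8. N1 carries a methyl group and is double-bonded to N9. N9 carries the second methyl group and a positive formal charge. N8 carries a negative formal charge and the trifluoroacetyl group, attached through its carbonyl carbon. The other partner, `C/[CH:3]=[CH:2]/OC`, has its carbon-carbon double bond between C2 and C3. C2 carries the methoxy group, C3 carries a methyl group, and these two groups stand trans across the double bond.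

Which end goes to which? You read that off the product, `CO[C@@H:2]1[C@@H:3](C)[N:1](C)[N:9](C)[N:8]1C(=O)C(F)(F)F`: N1 is bound to C3, and N8 is bound to C2. The carbon with the methoxy group thus sits beside the nitrogen with the trifluoroacetyl group. Count the ring as drawn in the product: C2, N8, N9, N1, C3. That makes five atoms, three nitrogens from one partner and two carbons from the other. What has become of the formal charges? The product as drawn bears none, and N9 has three single bonds. C2 and C3 are stereocentres in that drawing.

And the transition state? Both new bonds belong to the same step, and the saddle point is an endo one, with the reacting atoms in a ring of five atoms. Endo and exo go by the alkene's methyl group here, and not by its ether group.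

Energies are electronic, at B3LYP-D3(BJ)/def2-SVP; the barrier is counted from the complex of the two partners; each number in a solvent rests on single points at the gas-phase geometries and is set against the gas phase; 0.5 kcal/mol or less counts as about the same. For this ring closure the calculation finds a barrier of 15.5 kcal/mol in the gas phase. The methyl groups on N1 and N9 and the trifluoroacetyl group on N8 stay on those atoms from one end of the step to the other. With the conductor-like model, acetonitrile lowers the barrier by 0.8 kcal/mol; toluene lowers it by 0.4 kcal/mol: the second counts as about the same as in the gas phase. With SMD, acetonitrile lowers the barrier by 0.6 kcal/mol; toluene lowers it by 0.3 kcal/mol: the second counts as about the same as in the gas phase. For each solvent the two continuum models, the conductor-like one and SMD, give barriers within 0.5 kcal/mol of each other. The charges are IAO charges. The labelled atoms are N1, N9 and N8 of the nitrogen row and C2 and C3 of the carbon-carbon double bond: at them N1-C3 and N8-C2 form, N1-N9 and C3-C2 each drop to a single bond, and N9-N8 stands single on both sides as drawn. The labelled atoms bear 0.27 e less charge, whatever its sign, at the transition state than at the reactant end of the path. Of every 100 steps computed alike whose labelled atoms bear over 0.10 e less charge, signs aside, at the transition state, acetonitrile in the conductor-like model lowers the barrier in 31, leaves it about the same in 35 and raises it in 34: this step is one of the 31 with the lower barrier; in SMD acetonitrile lowers this step's barrier.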